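Let us start with what the forecaster had in front of it: the structures, the list of bonds that change, the level and the medium. It had no energy, no length and no charge from the calculation. You can take the same seat, so here is the reaction as it was drawn: `COC(=O)CC[S:4]C.C=C[CH2:2][Cl:6]>>C=C[CH2:2][S@+:4](C)CCC(=O)OC.[Cl-:6]`.

As drawn, from left to right, this step is a bimolecular alkylation of a sulfide by an alkyl halide to a sulfonium salt.

Partner A is `COC(=O)CC[S:4]C`, which bears S4, and partner B is `C=C[CH2:2][Cl:6]`, which bears C2 and Cl6.

What can you read off the drawing alone? S4 has two carbon neighbours, a methyl group and a chain of two methylene groups that ends in a methyl ester. C2 is the methylene carbon that stands between the vinyl group and Cl6. S4-C2 forms and C2-Cl6 breaks. Neither reactant carries a formal charge, and the products are a cation with its positive charge on S4 and a chloride ion.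

So how would you reason from there, with no computer at hand? The forecaster pictured a single displacement, with S4 coming in at the back of C2 as Cl6 would leave. It judged that the step should be close to level in energy. It reasoned that a neutral attacker and a level step should place the transition state in the centre of the path, neither early nor late.

What about the two distances at that point? The forecaster started from ordinary single bonds of sulfur to carbon and of carbon to chlorine. It expected the forming bond to be stretched beyond its final length. It expected the breaking bond to be stretched by a comparable fraction.

And the barrier? The forecaster reasoned that the price of bringing two molecules together would belong in it. It thought that the vinyl group would ease the attack through conjugation with the developing p orbital on C2. It also argued that soft sulfur should suit this soft carbon.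

Now turn to the calculation, and take the breaking bond. The path opens with C2-Cl6 at 1.85 Å at the reactant end of the path, and next comes C2-Cl6 at 2.48 Å at the transition state. The forecast of 2.30 Å for C2-Cl6 came out 0.18 Å too short.

The forming bond is next: the calculation has S4-C2 at 1.85 Å at the product end of the path and S4-C2 at 2.63 Å at the transition state. The forecast of 2.50 Å for S4-C2 came out 0.13 Å too short, which counts as a hit.

Distances are one measure of a bond, and bond orders are another. Charges are IAO charges and bond orders are Wiberg bond orders in the IAO basis, at B3LYP-D3(BJ)/ma-def2-SVP (with p functions on hydrogen). The optimised structure has a bond order of 0.30 for S4-C2 at the transition state and a bond order of 0.35 for C2-Cl6. Put those against the two ends of the path, and you get this: S4-C2 stands at 31% of its change in bond order, and C2-Cl6 stands at 63% of its change in bond order. At the transition state, C2-Cl6 is further along than S4-C2. The two forming and breaking bonds have made 47% of their change in bond order on average at the transition state, and the balance between the two comes out as a synchronicity of 0.67 at the transition state. Along the path the bonds change in one stage. On the place of the transition state along the path, the blind forecast that the transition state would be central holds: the transition state is central.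

What travels with these bonds? Look at the charge on each molecule. Partner A has given up 0.28 e of charge at the transition state, and partner B has taken up 0.28 e of charge at the transition state.

Let us move on to the energies, and you need their footing before you read any of them. Barriers are counted from the separated molecules; unless something else is named they are given in free energy (harmonic, 1 atm), in a conductor-like polarizable continuum model of acetonitrile, at ωB97M-V/def2-TZVP//B3LYP-D3(BJ)/ma-def2-SVP (with p functions on hydrogen); the geometries were optimised in that medium too. Begin with the frontier orbitals of the two partners, where the gap from the HOMO of partner B to the LUMO of partner A at B3LYP-D3(BJ)/ma-def2-SVP (with p functions on hydrogen), 7.2 eV, is larger than the gap from the HOMO of partner A to the LUMO of partner B at B3LYP-D3(BJ)/ma-def2-SVP (with p functions on hydrogen), 5.4 eV.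

Where do the two sides of the step stand relative to each other? The calculation gives a reaction energy of 5.7 kcal/mol in free energy (harmonic, 1 atm) between the separate, relaxed molecules of the two sides at ωB97M-V/def2-TZVP//B3LYP-D3(BJ)/ma-def2-SVP (with p functions on hydrogen) in a conductor-like polarizable continuum model of acetonitrile.

That leaves one question: how high is the climb? The step has to clear a barrier of 30.9 kcal/mol in free energy (harmonic, 1 atm) above the separated molecules at ωB97M-V/def2-TZVP//B3LYP-D3(BJ)/ma-def2-SVP (with p functions on hydrogen) in a conductor-like polarizable continuum model of acetonitrile. The blind forecast of 23.0 kcal/mol for the barrier in free energy (harmonic, 1 atm) above the separated molecules at ωB97M-V/def2-TZVP//B3LYP-D3(BJ)/ma-def2-SVP (with p functions on hydrogen) in a conductor-like polarizable continuum model of acetonitrile came out 7.9 kcal/mol too low.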